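Start with the frontier orbital energies of the two molecules in `Br[C:1]([CH:9]=[CH2:6])=[CH2:7].COC[C:5](C)=[S:2]>>COC[C@@:5]1(C)[CH2:6][CH:9]=[C:1](Br)[CH2:7][S:2]1`.

Partner A is `[CH2:6]=[CH:9][C:1](=[CH2:7])Br`, which bears C1, C6, C7 and C9, and partner B is `COC[C:5](C)=[S:2]`, which bears S2 and C5. In the calculation, partner A has the HOMO of partner A at -6.8 eV at B3LYP-D3(BJ)/def2-SVP and the LUMO of partner A at -1.3 eV at B3LYP-D3(BJ)/def2-SVP. Partner B has the HOMO of partner B at -5.9 eV at B3LYP-D3(BJ)/def2-SVP and the LUMO of partner B at -1.9 eV at B3LYP-D3(BJ)/def2-SVP. Pairing the filled orbital of one molecule with the empty orbital of the other gives two routes, with a gap of 4.6 eV from the HOMO of partner B to the LUMO of partner A at B3LYP-D3(BJ)/def2-SVP and a gap of 4.8 eV from the HOMO of partner A to the LUMO of partner B at B3LYP-D3(BJ)/def2-SVP. Which partner gives up charge once the two meet? That question has to wait for the saddle point.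

The step drawn here, read from left to right, is a hetero-Diels-Alder reaction of a diene with a thiocarbonyl compound.

What has to change in the drawn structures? C5 carries a methyl group and a methoxymethyl group, and it is double-bonded to S2. C1 carries the bromine and is double-bonded to the methylene end C7, while C9 is double-bonded to the methylene end C6. C6-C5 forms and C7-S2 forms, which closes a ring of six atoms. C5-S2, C6-C9 and C1-C7 each drop to a single bond, and C9-C1 rises to a double bond.

How long are the new bonds at the saddle point, where the reacting atoms form a ring of six atoms in an endo arrangement? The optimised structure has lengths of 2.28 Å for C6-C5 and 2.55 Å for C7-S2 at the transition state. The finished ring has a C6-C5 distance of 1.55 Å at the product end of the path and a C7-S2 distance of 1.85 Å.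

How far has each new bond come? Bond orders are Wiberg bond orders in the IAO basis and charges are IAO charges, at B3LYP-D3(BJ)/def2-SVP. The saddle point carries a C6-C5 bond order of 0.32 at the transition state and a C7-S2 bond order of 0.32. At the transition state, C6-C5 and C7-S2 are about equally far along, with a synchronicity of 0.99 at the transition state.

Where on the path does this structure lie? The two forming bonds have made 32% of their change in bond order on average at the transition state. The saddle point is early, and the path runs in one stage.

Now the open question about charge can be settled. Partner A has given up 0.10 e of charge at the transition state, and partner B has taken up 0.10 e of charge at the transition state.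

How high is the climb to this point? The level is ωB97M-V/def2-TZVP//B3LYP-D3(BJ)/def2-SVP in the gas phase, the energies are given in free energy (low modes after Grimme, 1 M) and a barrier is counted from the separated molecules, unless something else is named. For this step the calculation gives a barrier that comes to 25.3 kcal/mol above the separated molecules, in free energy (low modes after Grimme, 1 M) at ωB97M-V/def2-TZVP//B3LYP-D3(BJ)/def2-SVP in the gas phase.

What does it cost to bend each partner into shape, and what comes back from their contact? The 13.8 kcal/mol of electronic energy to distort partner A, the 7.7 kcal/mol of electronic energy to distort partner B and the electronic interaction energy of -16.9 kcal/mol between them add up to the barrier of 4.6 kcal/mol in electronic energy above the separated molecules at B3LYP-D3(BJ)/def2-SVP in the gas phase.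

Where does the step end? It arrives at the ring `COC[C@@]1(C)CC=C(Br)CS1`, with a reaction energy that comes to -26.3 kcal/mol between the separate, relaxed molecules of the two sides, in free energy (low modes after Grimme, 1 M) at ωB97M-V/def2-TZVP//B3LYP-D3(BJ)/def2-SVP in the gas phase.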